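The bonds to be made and broken are read from the labelled reaction `C[Se@@:8](=[O:9])[CH2:3][CH:2](C#N)C#N>>C[Se:8][OH:9].N#C[C:2](C#N)=[CH2:3]`. The step drawn here, read from left to right, is a selenoxide syn elimination. H2-O9 forms, while H2-C2 and C3-Se8 break. In the reactant `C[Se@@:8](=[O:9])[CH2:3][CH:2](C#N)C#N`, Se8 is drawn with a defined configuration and carries a methyl group, the oxygen O9 by a double bond, and the methylene carbon C3. C3 is joined to C2, which bears two cyano groups and the hydrogen H2. H2 passes from C2 to O9. C2-C3 rises to a double bond. The alkene `[CH2:3]=[C:2](C#N)C#N` has C3 as its methylene end and both cyano groups on C2. The other product, `C[Se:8][OH:9]`, has the methyl group and O9 on Se8 through single bonds, with the former H2 on O9.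

The level is B3LYP-D3(BJ)/def2-SVP throughout, and the kind of energy is electronic; no structure was relaxed in a solvent model: each such model acts on the gas-phase geometries as they are; a barrier is counted from the reactant at its lowest located minimum. In a conductor-like polarizable continuum model of acetonitrile this step's barrier is 4.3 kcal/mol; in the SMD (solvation model based on density) continuum model of acetonitrile it is 3.3 kcal/mol; that makes a shift of -1.0 kcal/mol. Across the 148 steps counted in this class, eight of ten shifts lie from -0.7 kcal/mol to -0.1 kcal/mol, around a median of -0.4 kcal/mol; this step does not belong to those counted and lies below that span. Should a further step of the class come up, to get the barrier in the SMD model of acetonitrile, take 0.4 kcal/mol off the one in the conductor-like model of acetonitrile, plus or minus 0.3 kcal/mol, the span's greatest distance from the median; that margin is on the change of model alone; with 0.3 kcal/mol of margin on 0.4 kcal/mol, eight cases of ten share the sign of the shift, while its size runs from -0.7 kcal/mol to -0.1 kcal/mol: which way is settled, how far is not. Taking this step as the case, 4.3 kcal/mol less 0.4 kcal/mol is 3.9 kcal/mol; in the SMD model of acetonitrile the calculation finds 3.3 kcal/mol, so that 0.6 kcal/mol lies between the two, outside the margin; without the 0.4 kcal/mol of the rule the gap is 1.0 kcal/mol.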